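`COC(=O)c1ccc(/[CH:4]=[CH:8]/[CH2:6][O:7][C:9]#[N:1])cc1`

Ring of the step: six atoms, in the order N1, C9, O7, C6, C8, C4, with the ring closing between C4 and N1. The reactant is `COC(=O)c1ccc(/[CH:4]=[CH:8]/[CH2:6][O:7][C:9]#[N:1])cc1`. Its benzene ring carries two groups, para to each other: a methyl ester group and a chain attached through C4. C4 has one hydrogen and is double-bonded to C8, and that double bond is drawn trans. C8 has one hydrogen and is bonded to C6. C6 is a methylene carbon bound to O7. O7 carries C9, and C9 is triple-bonded to N1, so the oxygen bears a cyano group. N1 is the end of the chain and has no other neighbour.

Now the ring itself. In the same step N1-C4 forms and O7-C6 breaks. Along the carbon part, C6-C8 rises to a double bond and C8-C4 drops to a single bond. Along the other part, C9-O7 rises to a double bond and N1-C9 drops from a triple to a double bond.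

The product is `[CH2:6]=[CH:8][C@@H:4]([N:1]=[C:9]=[O:7])c1ccc(C(=O)OC)cc1`. The benzene ring and the methyl ester group are untouched, and the ring is still attached to C4. C4 now carries four different groups: one hydrogen, the aryl ring, N1 and C8. It is a stereocentre, drawn as one enantiomer. C8 and C6 make up a vinyl group on C4, with C6 as its methylene end. N1 is double-bonded to C9, and C9 is double-bonded to O7, which is now the terminal atom. The oxygen has lost its carbon chain, and the nitrogen has gained the benzylic carbon.

A card of this reaction's class is counted over 46 reactions that we have computed ourselves, each with a path that joins its two ends; each is, as drawn, a [3,3]-sigmatropic rearrangement of an allylic cyanate or thiocyanate to an isocyanate or isothiocyanate; all of them vary in the (E) group on the end carbon of the allyl part of the cyanate. Energies are electronic energies at ωB97M-V/def2-TZVP//B3LYP-D3(BJ)/def2-SVP in the gas phase; a barrier counts from the minimum at the reactant end of the path. From 13.1 kcal/mol to 19.0 kcal/mol run the middle eight tenths of the card's barriers; the median of all is 18.0 kcal/mol. As an estimate for a member left out, the median of the others has a mean absolute error of 1.6 kcal/mol; for 76% of the members it lies within two kcal/mol. Made without this reaction, the estimate is 18.0 kcal/mol. The calculation gives a barrier of 18.4 kcal/mol. That lies inside the span of the card's middle eight tenths. The estimate is 0.4 kcal/mol too low; this miss is smaller than the card's mean error, 1.6 kcal/mol. At the saddle point, for N1-C4 eight of ten of the card's reactions have 2.42 Å to 2.59 Å, the card estimates 2.49 Å, and the calculation gives 2.50 Å; for O7-C6 eight of ten of the card's reactions have 2.03 Å to 2.10 Å, the card estimates 2.06 Å, and the calculation gives 2.09 Å. The saddle point is central, judged by how far the bond changes have come.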